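`[O+:9](=[C-:8][NH2:4])[CH:7]1[NH:1][NH:6]1`

The bonds that change lie in a ring of five reacting atoms at the transition state: C8, O9, C7, N1 and N6. In the reactant `[O+:9](=[C-:8][NH2:4])[CH:7]1[NH:1][NH:6]1` the carbon C7 belongs to a three-membered ring with the two nitrogens N1 and N6, and it carries the oxygen O9 outside that ring. O9 is drawn with a positive formal charge and C8 with a negative one; C8 also bears the amino nitrogen N4. In the product `[H]/[N:1]=[CH:7]/[NH:6][C:8](=[O:9])[NH2:4]` the small ring is gone. N6-N1 breaks, O9-C7 breaks, and C8-N6 forms, so that N6 sits between C7 and C8. C7-N1 rises to a double bond, and O9 remains bonded to C8 alone. Three questions can be put to the saddle point. How long are the three bonds there? How far has each come? Which side does the structure look like?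

The energies at B97-D3/def2-mSVP are electronic energies in the gas phase, each side as the set optimised it: the energies and the saddle point come from the data set of Grambow, Pattanaik and Green, which checked that the motion of the imaginary mode fits the bonds that change and reports no path followed down from the saddle point. Ours, at B3LYP-D3(BJ)/def2-SVP on the set's geometries, are the bond orders (Wiberg, IAO basis), the IAO charges and any energy named at that level. The set lists the step the other way round, so the barrier at the set's level is counted from the set's energies of the saddle point and of the side told here as the reactant.

The optimised saddle point shows lengths of 2.01 Å for N6-N1 and 1.60 Å for O9-C7 and 2.29 Å for C8-N6 at the transition state. For scale, the reactant has N6-N1 at 1.53 Å in the reactant and O9-C7 at 1.41 Å, while the product has C8-N6 at 1.40 Å in the product. The bond orders say how far each bond has changed: N6-N1 has made 44% of its change in bond order at the transition state, and O9-C7 has made 29% of its change in bond order. For the new bond, C8-N6 has made 25% of its change in bond order. Set against the ring nitrogen-nitrogen bond, at the transition state, C8-N6 is less advanced than N6-N1. Among the bonds that only change order, the calculation finds a bond order of 1.21 for C7-N1 at the transition state and a bond order of 1.35 for C8-O9. On the position of the saddle point as a whole: on average the three forming and breaking bonds stand at 33% of their change in bond order, and this is an early transition state.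

Does charge shift at the carbon that takes up the new bond? The analysis has C8 with a charge of -0.03 e in the reactant and C8 with a charge of 0.07 e at the transition state.

How high is the step, and how do the two sides compare? The computed energies yield a barrier above the reactant that comes to 25.5 kcal/mol. The two sides are separated by a reaction energy that comes to -96.3 kcal/mol. The way back faces a 121.7 kcal/mol reverse barrier above the product.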